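Notes to self on the nitrogen shift in `C#CC(=O)NC`. The forecaster had the two drawn structures, the list of bonds that change, the method and the medium. It had no energy, no geometry and no bond order from any calculation. Everything it said had to come from the drawings.

What the drawings show. The whole step is `C[NH:1][C:5](=O)[C:9]#[CH:2]>>C[NH:1][CH:2]=[C:9]=[C:5]=O`. In the reactant `C[NH:1][C:5](=O)[C:9]#[CH:2]`, N1 carries a methyl group and a hydrogen and is attached to the carbonyl carbon C5. C5 is attached to C9, and C9 is triply bonded to the terminal carbon C2. In the product `C[NH:1][CH:2]=[C:9]=[C:5]=O`, N1 is attached to C2, and C2, C9, C5 and the oxygen make a chain of cumulated double bonds. So N1-C2 forms and N1-C5 breaks. As drawn, C9-C2 drops to a double bond, and C5-C9 rises to a double bond. The atoms N1, C5, C9 and C2 close a ring of four at the transition state.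

Now the forecaster's line of thought. The forecaster reasoned that the product should lie above the reactant, because the nitrogen lone pair would lose its conjugation with the carbonyl group. It also thought that cumulated double bonds should be worse off than a separate carbonyl group and triple bond. From an energy-raising step it inferred that the transition state would be shifted toward the product side. For the barrier, the forecaster argued that a suprafacial shift of this kind should be electronically disfavoured. It thought that the lone pair on nitrogen and the methyl group might ease this somewhat. It expected the four-membered geometry, the lost amide conjugation and the twisting of the alkyne to cost heavily all the same. For the geometry, the forecaster pictured N1 partly bonded to both carbons. It expected the forming bond to be the shorter of the two, since the geometry should look like the product.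

On to the computed structure, geometry before energies. The bond that forms ends up with an N1-C2 distance of 1.35 Å at the product end of the path, which is the reference for where it is heading. At the saddle point the optimised structure has an N1-C2 distance of 1.90 Å at the transition state. The forecast of 1.78 Å for N1-C2 is 0.12 Å shorter than the calculated value and counts as a hit.

The bond that breaks sets out with an N1-C5 distance of 1.37 Å at the reactant end of the path. Going to the top of the path, I find an N1-C5 distance of 1.55 Å at the transition state. On this second distance, the forecast of 1.92 Å for N1-C5 is 0.37 Å longer than the calculated value. For the two side by side: N1-C5 at the transition state, 1.55 Å, is shorter than N1-C2, 1.90 Å. The forecaster's guess that the forming bond would be the shorter of the two does not hold.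

Next question: how far have the bonds come in terms of bond order? A convention is needed here: bond orders are Wiberg bond orders in the IAO basis and charges are IAO charges, at B3LYP-D3(BJ)/def2-SVP. The ring bonds to nitrogen show a bond order of 0.50 for N1-C2 at the transition state and a bond order of 0.82 for N1-C5. The carbon chain shows a bond order of 2.14 for C9-C2 and a bond order of 1.04 for C5-C9. Expressed as progress, N1-C2 has made 36% of its change in bond order, and N1-C5 has made 34% of its change in bond order. As a single figure, the two forming and breaking bonds have made 35% of their change in bond order on average. The calculation also reports a synchronicity of 0.96 at the transition state, and the path has a single stage. Where the saddle point lies on the path: the blind forecast that the transition state would be late does not hold: the saddle point is early.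

A quick look at charges, each atom in the reactant and at the top. The terminal carbon goes from C2 with a charge of -0.18 e at the reactant end of the path to C2 with a charge of -0.05 e at the transition state. The nitrogen goes from N1 with a charge of -0.31 e at the reactant end of the path to N1 with a charge of -0.30 e at the transition state. The carbonyl carbon goes from C5 with a charge of 0.41 e at the reactant end of the path to C5 with a charge of 0.45 e at the transition state.

Finally the energies. Convention, stated once: what follows is electronic energy at ωB97M-V/def2-TZVP on geometries from B3LYP-D3(BJ)/def2-SVP in the gas phase wherever nothing else is named, with each barrier counted from the minimum at the reactant end of the path. Between the two ends, the path has a reaction energy in electronic energy between the minima at the two ends of the path at ωB97M-V/def2-TZVP//B3LYP-D3(BJ)/def2-SVP in the gas phase that comes to 2.5 kcal/mol. The climb to the four-membered saddle point is a barrier in electronic energy above the minimum at the reactant end of the path at ωB97M-V/def2-TZVP//B3LYP-D3(BJ)/def2-SVP in the gas phase that comes to 63.6 kcal/mol. The blind forecast of 62.0 kcal/mol for the barrier in electronic energy above the minimum at the reactant end of the path at ωB97M-V/def2-TZVP//B3LYP-D3(BJ)/def2-SVP in the gas phase lies 1.6 kcal/mol under the calculated value and counts as a hit.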